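`O=C(C(F)(F)F)/[C:9](=[CH:6]/[CH:7]=[CH2:8])[CH:1]=[CH2:4]>>O=C(C(F)(F)F)[C:9]1=[CH:1][CH2:4][CH2:8][CH:7]=[CH:6]1`

`CC(=O)c1ccc(/[C:9](=[CH:6]/[CH:7]=[CH2:8])[CH:1]=[CH2:4])cc1>>CC(=O)c1ccc([C:9]2=[CH:1][CH2:4][CH2:8][CH:7]=[CH:6]2)cc1`

One class holds both reactions shown: taken from left to right as drawn, either one is a 6 pi electrocyclic ring closure.

Both reactions start from the same open chain of six carbons, running C4, C1, C9, C6, C7, C8, with the methylene carbons C4 and C8 at its two ends. On the left-hand side this chain carries three double bonds: C1-C4, C6-C9 and C8-C7. On the right-hand side of each reaction, those same six atoms make up a six-membered carbon ring. One new single bond closes it: C8-C4 forms, joining the two ends of the chain. C1-C4 drops to a single bond, and so do C6-C9 and C8-C7. C9-C1 rises to a double bond, and so does C7-C6.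

The one group that is changed sits on C9. In the trifluoroacetyl member, C9 bears a trifluoroacetyl group, joined through its carbonyl carbon. In the 4-acetylphenyl member, C9 bears a benzene ring, joined through one ring carbon, with an acetyl group on the ring carbon para to that one. On both sides of each reaction the group stands on C9, an atom whose bonds change: on the left it is a chain carbon double-bonded to C6, on the right a ring carbon double-bonded to C1. C9 is neither end of the new bond: C1 lies between it and C4, and C6 and C7 lie between it and C8.

For both members the reaction energy is taken between the reactant and the product, each at its lowest located minimum, right-hand side less left-hand side; what is compared throughout is the electronic reaction energy in the gas phase; at neither level is a structure relaxed again: reactants and products stand as optimised at B3LYP-D3(BJ)/def2-SVP; which member has the lower, that is the more negative, reaction energy is said only for differences above 1.0 kcal/mol.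

Taken at B3LYP/def2-SVP, the reaction energy is -22.5 kcal/mol in the trifluoroacetyl member's case and -18.1 kcal/mol in the 4-acetylphenyl member's; the two differ by 4.4 kcal/mol, with the trifluoroacetyl member the lower.

At B3LYP-D3(BJ)/def2-SVP the reaction energy of the trifluoroacetyl member is -23.5 kcal/mol and that of the 4-acetylphenyl member -18.8 kcal/mol: the trifluoroacetyl member is lower in reaction energy by 4.7 kcal/mol.

Subtracting the trifluoroacetyl member's reaction energy from the 4-acetylphenyl member's gives the energy of a formal exchange: the 4-acetylphenyl member's reaction forwards, the trifluoroacetyl member's backwards.

Between B3LYP/def2-SVP and B3LYP-D3(BJ)/def2-SVP the shifts in reaction energy are -1.0 kcal/mol for the trifluoroacetyl member, -0.7 kcal/mol for the 4-acetylphenyl member: the difference goes from +4.4 kcal/mol to +4.7 kcal/mol, a change of 0.3 kcal/mol.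

For this class the count runs over 146 pairs, which draw on 97 reactions: the median shift of a reaction energy is 0.8 kcal/mol in size, the median change of a difference 0.3 kcal/mol; eight in ten differences change by 1.0 kcal/mol or less; ranking is possible at B3LYP/def2-SVP for 98 pairs: at B3LYP-D3(BJ)/def2-SVP the ranking comes out the same in 95, opposite in none, too close to call in 3; this pair was itself counted for the class.

For a pair of the class that was not counted, the difference at B3LYP/def2-SVP is kept as the estimate at B3LYP-D3(BJ)/def2-SVP, with 1.0 kcal/mol either way covering eight cases out of ten; of the 98 ranked pairs the ranking survives in 95; a difference changes by 0.3 kcal/mol in the median, a reaction energy on its own shifts by 0.8 kcal/mol: at least twice as much; agreement between the two settings is counted; the accuracy of either level is a separate matter.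

For this pair the rule is off by 0.3 kcal/mol, a miss within the 1.0 kcal/mol that covers eight pairs in ten; and the trifluoroacetyl member keeps the lower reaction energy from B3LYP/def2-SVP to B3LYP-D3(BJ)/def2-SVP.

How often such an estimate holds was counted on some computed cases of the class; for further cases it may hold less often.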